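Which bonds have to be made and which broken in `COC(=O)c1ccc(/[N:9]=[C:2](\C)[N-:3][N+:5]#[C:4]C)cc1>>COC(=O)c1ccc(-[n:9]2[c:4](C)[n:5][n:3][c:2]2C)cc1`? One bond forms, C4-N9, and none breaks. The step drawn here, read from left to right, is a ring closure of an N-imidoyl nitrile imine to a 4H-1,2,4-triazole. The drawn structures show more than that new bond: C2-N9 drops to a single bond, N3-C2 rises to a double bond, and C4-N5, triple on the left, is double on the right. N9, which carries the benzene ring with the ester group, ends up in a five-membered ring with C4, N5, N3 and C2.

What has to be known next? A barrier is always a barrier at some level, and a sceptic asks for that level at the start. The saddle point and the minima on both sides were optimised at B3LYP-D3(BJ)/def2-SVP, and each other level here is a single point on those geometries. What follows is electronic energy at B3LYP-D3(BJ)/def2-SVP in the gas phase wherever nothing else is named, with each barrier counted from the reactant at its lowest located minimum.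

How high is the barrier to closing C4-N9, and how much energy does the step release? The calculation finds a 5.3 kcal/mol barrier in electronic energy above the reactant at its lowest located minimum at B3LYP-D3(BJ)/def2-SVP in the gas phase. Beside it stands a reaction energy in electronic energy between the separate, relaxed molecules of the two sides at B3LYP-D3(BJ)/def2-SVP in the gas phase that comes to -49.6 kcal/mol. How far do these numbers differ from level to level, and does each basis set have to be checked separately?

Start with another basis set. The single point there brings a 5.1 kcal/mol barrier in electronic energy above the reactant at its lowest located minimum at B3LYP-D3(BJ)/def2-TZVP//B3LYP-D3(BJ)/def2-SVP in the gas phase. Its companion is a reaction energy in electronic energy between the separate, relaxed molecules of the two sides at B3LYP-D3(BJ)/def2-TZVP//B3LYP-D3(BJ)/def2-SVP in the gas phase that comes to -48.5 kcal/mol. Set against B3LYP-D3(BJ)/def2-SVP, B3LYP-D3(BJ)/def2-TZVP//B3LYP-D3(BJ)/def2-SVP moves the barrier, counted from the reactant at its lowest located minimum, by 0.2 kcal/mol, which counts as about the same, both in electronic energy in the gas phase.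

What if the basis set of the geometry stays and the functional is another? This pairing has a 5.4 kcal/mol barrier in electronic energy above the reactant at its lowest located minimum at ωB97X-D/def2-SVP//B3LYP-D3(BJ)/def2-SVP in the gas phase. For the two sides it has a reaction energy in electronic energy between the separate, relaxed molecules of the two sides at ωB97X-D/def2-SVP//B3LYP-D3(BJ)/def2-SVP in the gas phase that comes to -56.7 kcal/mol. Set against B3LYP-D3(BJ)/def2-SVP, ωB97X-D/def2-SVP//B3LYP-D3(BJ)/def2-SVP moves the barrier, counted from the reactant at its lowest located minimum, by 0.1 kcal/mol, which counts as about the same, both in electronic energy in the gas phase.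

Which numbers belong to that functional with a further basis set? Here the barrier is a 4.8 kcal/mol barrier in electronic energy above the reactant at its lowest located minimum at ωB97X-D/6-311+G(d,p)//B3LYP-D3(BJ)/def2-SVP in the gas phase, and the step has a reaction energy in electronic energy between the separate, relaxed molecules of the two sides at ωB97X-D/6-311+G(d,p)//B3LYP-D3(BJ)/def2-SVP in the gas phase that comes to -56.1 kcal/mol. Set against B3LYP-D3(BJ)/def2-SVP, ωB97X-D/6-311+G(d,p)//B3LYP-D3(BJ)/def2-SVP moves the barrier, counted from the reactant at its lowest located minimum, by 0.6 kcal/mol, which counts as about the same, both in electronic energy in the gas phase.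

And a further functional on that basis set? The calculation arrives at a 5.7 kcal/mol barrier in electronic energy above the reactant at its lowest located minimum at M06-2X/6-311+G(d,p)//B3LYP-D3(BJ)/def2-SVP in the gas phase. The two sides stand at a reaction energy in electronic energy between the separate, relaxed molecules of the two sides at M06-2X/6-311+G(d,p)//B3LYP-D3(BJ)/def2-SVP in the gas phase that comes to -54.1 kcal/mol. Set against B3LYP-D3(BJ)/def2-SVP, M06-2X/6-311+G(d,p)//B3LYP-D3(BJ)/def2-SVP moves the barrier, counted from the reactant at its lowest located minimum, by 0.4 kcal/mol, which counts as about the same, both in electronic energy in the gas phase.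

One level remains, and it shares its basis set with the first single point. What does it say of this saddle point? It brings a 4.2 kcal/mol barrier in electronic energy above the reactant at its lowest located minimum at ωB97M-V/def2-TZVP//B3LYP-D3(BJ)/def2-SVP in the gas phase. With that comes a reaction energy in electronic energy between the separate, relaxed molecules of the two sides at ωB97M-V/def2-TZVP//B3LYP-D3(BJ)/def2-SVP in the gas phase that comes to -57.1 kcal/mol. Set against B3LYP-D3(BJ)/def2-SVP, ωB97M-V/def2-TZVP//B3LYP-D3(BJ)/def2-SVP lowers the barrier, counted from the reactant at its lowest located minimum, by 1.1 kcal/mol, both in electronic energy in the gas phase.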